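In `N/[CH:7]=[C:6](\O)[CH:8]=O>>N[C@H:7]1[C:8](=O)[C@H:6]1O` the bonds to make are C8-C7 and C6-H8, and the bond to break is C8-H8. The steps of one class all share one pattern of changing bonds between the same elements; in this step a carbon-carbon bond forms, a carbon-hydrogen bond forms, a carbon-hydrogen bond breaks and a carbon-carbon double bond becomes a single bond; the members are steps that start from one molecule, taken from a public data set and computed anew. Of a structure only the changing bonds, and which of them have an atom in common, decide on membership; 9 non-hydrogen atoms is the largest member's size.

The reactant is an aldehyde on a chain of three carbons, with an enol and an enamine built into it. C7 bears the amino group and one hydrogen and is double-bonded to C6. C6 bears a hydroxy group and is singly bonded to C8. C8 is the aldehyde carbon, double-bonded to its oxygen, with H8 as its one hydrogen. H8 passes from C8 to its neighbour C6, and C8 bonds to C7 at the far end of the chain, where C6-C7 drops to a single bond. The reacting atoms form a ring of four atoms at the saddle point. The product is a cyclopropanone: C8-C7 closes a three-membered carbon ring, in which C8 is the ketone carbon, C6 now bears the former H8 beside its hydroxy group, and C7 bears the amino group and its hydrogen.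

The geometries come from B3LYP-D3(BJ)/def2-SVP; the barriers, electronic energies in the gas phase, count from the minimum at the reactant end of the path. At M06-2X/def2-TZVP this step's barrier is 96.9 kcal/mol, at ωB97M-V/def2-TZVP 96.0 kcal/mol: a move by -0.9 kcal/mol. For that change the class's median is -0.5 kcal/mol over 53 steps computed alike; eight of ten lie between -2.0 kcal/mol and +0.8 kcal/mol; this step lies inside that span. In the median the class hardly moves, by -0.5 kcal/mol: what matters is the allowance; what carries over to a next step computed alike is the barrier at M06-2X/def2-TZVP plus the class's median, with an allowance of 1.5 kcal/mol, as an estimate of the barrier at ωB97M-V/def2-TZVP: eight of ten or more of the counted steps lay inside. Left as it stands, this step's 96.9 kcal/mol at M06-2X/def2-TZVP lies 0.9 kcal/mol from its barrier at ωB97M-V/def2-TZVP; with the median added the sum reads 96.4 kcal/mol and misses by 0.4 kcal/mol: within the allowance. The 53 steps counted include this step.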